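Look at what sits on the reacting carbons in `Cl[C:4]([CH:1]=[CH2:7])=[CH2:2].CS[C:8]1=[CH:9]C(=O)C=CC1=O>>CS[C@@:8]12C(=O)C=CC(=O)[C@@H:9]1[CH2:7][CH:1]=[C:4](Cl)[CH2:2]2`. On the left-hand partner, the chlorine sits on C4, one of the two inner carbons of the diene, and C1 next to it carries a hydrogen. The two ends, C2 and C7, are methylene ends with nothing on them but hydrogens. The other partner has a ring with two carbonyl groups. C8 carries the methylthio group, C9 carries a hydrogen, and each of these two carbons is bonded to a carbonyl carbon. The ring's other double bond stays in the product.

Now the bonds. Two bonds form, C7-C9 and C2-C8, and these close a new six-membered ring made of C1, C2, C4, C7, C8 and C9. In that ring C1-C4 rises to a double bond, and the chlorine stays on C4. C7-C1, C4-C2 and C9-C8 each drop to a single bond. The step drawn here, read from left to right, is a Diels-Alder reaction. The located saddle point is endo, its reacting atoms forming a ring of six atoms.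

Anyone planning this step has plain questions. How high is the pass between partners and product? How much does that figure move when the method changes, and when a solvent comes in? And where does the step end up?

For a starting figure, energies are given in electronic energy at ωB97M-V/def2-TZVP//B3LYP-D3(BJ)/def2-SVP in the gas phase and a barrier is counted from the separated molecules, unless something else is named. The pass between the partners comes out as a 14.2 kcal/mol barrier in electronic energy above the separated molecules at ωB97M-V/def2-TZVP//B3LYP-D3(BJ)/def2-SVP in the gas phase.

The same saddle point carries other figures under other methods. On the geometries optimised at B3LYP-D3(BJ)/def2-SVP, the saddle point's and those of the minima on both sides, the barrier in electronic energy above the separated molecules in the gas phase comes to 7.0 kcal/mol at B3LYP-D3(BJ)/def2-SVP, 11.2 kcal/mol at B3LYP-D3(BJ)/def2-TZVP, 10.7 kcal/mol at M06-2X/6-31G(d) and 14.2 kcal/mol at ωB97M-V/def2-TZVP. Take the method that built the geometries as the reference: in electronic energy in the gas phase, the change from B3LYP-D3(BJ)/def2-SVP to B3LYP-D3(BJ)/def2-TZVP//B3LYP-D3(BJ)/def2-SVP raises the barrier, counted from the separated molecules, by 4.2 kcal/mol. Against that same reference, in electronic energy in the gas phase, the change from B3LYP-D3(BJ)/def2-SVP to M06-2X/6-31G(d)//B3LYP-D3(BJ)/def2-SVP raises the barrier, counted from the separated molecules, by 3.7 kcal/mol.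

Now the solvent, tried four ways. At B3LYP-D3(BJ)/def2-SVP, in electronic energy, a conductor-like polarizable continuum model of acetonitrile in place of the gas phase moves the barrier, counted from the separated molecules, by 0.4 kcal/mol: the two values count as about the same. The second treatment of that solvent comes next: at B3LYP-D3(BJ)/def2-SVP, in electronic energy, the SMD (solvation model based on density) continuum model of acetonitrile in place of the gas phase moves the barrier, counted from the separated molecules, by 0.3 kcal/mol: the two values count as about the same. The other solvent gets the same two treatments. At B3LYP-D3(BJ)/def2-SVP, in electronic energy, a conductor-like polarizable continuum model of toluene in place of the gas phase moves the barrier, counted from the separated molecules, by 0.2 kcal/mol: the two values count as about the same. Then, at B3LYP-D3(BJ)/def2-SVP, in electronic energy, the SMD (solvation model based on density) continuum model of toluene in place of the gas phase moves the barrier, counted from the separated molecules, by 0.5 kcal/mol: the two values count as about the same.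

That leaves the end of the path. The step has a reaction energy that comes to -36.4 kcal/mol in electronic energy between the minima at the two ends of the path at ωB97M-V/def2-TZVP//B3LYP-D3(BJ)/def2-SVP in the gas phase. The geometry method gives a reaction energy that comes to -31.3 kcal/mol in electronic energy between the minima at the two ends of the path at B3LYP-D3(BJ)/def2-SVP in the gas phase.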